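`COC[C@H:6](C)[CH2:3][O:7][C:9](C)=[O:1]>>COC[C:6](C)=[CH2:3].C[C:9](=[O:7])[OH:1]`

`CN(C)C(=O)[C@@H:6](C)[CH2:3][O:7][C:9](C)=[O:1]>>C[C:9]([OH:1])=[O:7].CN(C)C(=O)[C:6](C)=[CH2:3]`

As drawn, from left to right, either reaction is an ester pyrolysis (syn elimination of an acid from a carboxylic or carbonic ester).

The single change between the two structures is the group on C6: the methoxymethyl member carries a methylene joined to a methoxy oxygen there, and the dimethylcarbamoyl member carries an amide carbonyl whose nitrogen holds two methyl groups. Everything else is shared. Each molecule is an acetate ester of a primary alcohol: C3 is a methylene bound to the ester oxygen O7, O7 is bound to the acetyl carbon C9, and C9 has its carbonyl oxygen O1. C3 is bonded to C6, which also has a methyl group and the hydrogen H6. In both reactions the H6-O1 bond forms, while H6-C6 and C3-O7 break. C6-C3 rises to a double bond, O7-C9 rises to a double bond and C9-O1 drops to a single bond. The reacting atoms H6, O1, C9, O7, C3 and C6 form a ring of six atoms at the transition state. The changed group sits directly on C6, an atom that loses a bond to hydrogen. Both reactions give acetic acid and an alkene with a methylene end at C3: a methyl ether from the methoxymethyl member, an amide from the dimethylcarbamoyl member.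

Which barrier is the lower is said only for gaps over 1.0 kcal/mol; the numbers compared are barriers at B3LYP-D3(BJ)/def2-SVP in the gas phase; both members' barriers are counted from the reactant at its lowest located minimum; one set of geometries, from B3LYP-D3(BJ)/def2-SVP, serves both kinds of energy, and the harmonic frequencies come from there too; to get the zero-point-corrected energy, the harmonic vibrations' zero-point energy is added to the electronic energy.

In electronic energy the barrier is 50.0 kcal/mol for the methoxymethyl member and 48.6 kcal/mol for the dimethylcarbamoyl member; between the two lies a gap of 1.4 kcal/mol, the dimethylcarbamoyl member being the lower.

In the zero-point-corrected energy one finds a barrier of 45.0 kcal/mol for the methoxymethyl member and of 43.4 kcal/mol for the dimethylcarbamoyl member; the gap is 1.6 kcal/mol, and the lower barrier is the dimethylcarbamoyl member's.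

From electronic energy to the zero-point-corrected energy the methoxymethyl member's barrier moves by -5.0 kcal/mol and the dimethylcarbamoyl member's by -5.2 kcal/mol; taken as the dimethylcarbamoyl member's barrier less the methoxymethyl member's, the gap is -1.4 kcal/mol in electronic energy and -1.6 kcal/mol in the zero-point-corrected energy, a move of 0.2 kcal/mol.

With 157 pairs of 169 reactions of this class counted, the same change of the kind of energy moves a barrier by 4.6 kcal/mol in the median and a pair's gap by 0.2 kcal/mol, sizes without sign; eight of ten gaps move by 0.4 kcal/mol or less; 105 of the pairs have a gap that is called in electronic energy: in the zero-point-corrected energy the order is kept in 102 of these, turned round in none and too close to call in 3; the count holds this pair too.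

With a further pair of the class in view, the gap in the zero-point-corrected energy is estimated as the gap in electronic energy, plus or minus 0.4 kcal/mol in eight cases of ten; a barrier by itself moves by 4.6 kcal/mol in the median, at least twice as far as a gap (0.2 kcal/mol); how true the harmonic treatment is lies outside these numbers.

Here the gap moves by 0.2 kcal/mol and so lies within the 0.4 kcal/mol that eight of ten keep; the order of the two holds, with the dimethylcarbamoyl member the lower in electronic energy as in the zero-point-corrected energy.

How often such an estimate holds was counted on some computed cases of the class; for further cases it may hold less often.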